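`COC(=O)[C:8]1=[C:4](c2ccco2)[C@@H:1]2O[C@H:3]1[CH:9]=[CH:2]2`

C1-C4 and C3-C8 are the two bonds to look at in `COC(=O)[C:8]1=[C:4](c2ccco2)[C@@H:1]2O[C@H:3]1[CH:9]=[CH:2]2>>COC(=O)[C:8]#[C:4]c1ccco1.o1[cH:1][cH:2][cH:9][cH:3]1`.

As drawn, from left to right, this step is a retro-Diels-Alder loss of an alkyne from a 7-oxanorbornadiene to a furan.

What does the reactant hold? Its carbon skeleton is a six-membered ring, running C1, C4, C8, C3, C9, C2 and back to C1. One oxygen atom bridges C1 and C3, which gives two five-membered rings that share that oxygen as well as C1 and C3. The ring carries two double bonds as drawn, C8-C4 and C2-C9, and they lie on opposite sides of the bridge.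

What stands on the reacting atoms? C8 bears the methyl ester group and C4 bears a furan ring, joined through the carbon next to its oxygen. That substituent ring takes no part in the bond changes. C1 and C3 each bear one hydrogen and the bridging oxygen, and C2 and C9 each bear one hydrogen.

Which bonds break, and which are made? C1-C4 breaks and C3-C8 breaks. No bond forms between atoms that were apart in the reactant, and every other change is one of bond order. C8-C4 rises to a triple bond. C1-C2 and C9-C3 each rise to a double bond, and C2-C9 drops to a single bond.

What is new on the two sides? One product is an open chain whose triple bond joins the carbon bearing the ester group to the carbon bearing the furan ring. The other holds a newly aromatic five-membered ring of oxygen, C1, C2, C9 and C3, with a hydrogen on each carbon.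

Gas phase, electronic energies, barriers from the reactant at its lowest located minimum; the geometries come from B3LYP-D3(BJ)/def2-SVP. At M06-2X/def2-TZVP this step's barrier is 38.1 kcal/mol, at ωB97M-V/def2-TZVP 42.0 kcal/mol: a move by +3.9 kcal/mol. Its class, 153 steps computed alike, has a median of +3.8 kcal/mol for that change, with eight of ten from +3.4 kcal/mol to +4.3 kcal/mol: this step lies inside that span. Add the class's median to a barrier at M06-2X/def2-TZVP: in eight of ten or more of these steps the sum lay within 0.5 kcal/mol of the barrier at ωB97M-V/def2-TZVP; on a next step of the class allow for as much. For this step the sum is 41.9 kcal/mol and the barrier at ωB97M-V/def2-TZVP 42.0 kcal/mol: 0.1 kcal/mol apart, within the allowance.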